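Start with the drawing. The hydrogen member is `[CH:3]#[N+:2][CH2-:4].C[C:1](C)=[CH:7][N+](=O)[O-]>>C[C:1]1(C)[CH2:4][N:2]=[CH:3][C@H:7]1[N+](=O)[O-]`. On the alkene partner `C[C:1](C)=[CH:7][N+](=O)[O-]`, C1 carries two methyl groups, and C7 carries a hydrogen and the nitro group. On the other partner `[CH:3]#[N+:2][CH2-:4]`, C4 is a methylene end with the formal negative charge, and N2 has the formal positive charge. C3 is triple-bonded to N2 and carries a hydrogen. The methyl member puts a methyl group on C3 in place of that hydrogen: `[CH2-:4][N+:2]#[C:3]C`. Its alkene partner is the same. The change therefore sits directly on an atom that gains a bond. C3-C7 forms, C4-C1 forms in the same step, C7-C1 drops to a single bond, and N2-C3 drops to a double bond. The product of the hydrogen member is `CC1(C)CN=C[C@H]1[N+](=O)[O-]`, with a five-membered ring.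

What would that methyl group do? The forecaster reasoned that a methyl group on C3 would push electron density into its partner and raise that partner's highest filled orbital. It reasoned that this would narrow the gap to the empty orbital of the alkene partner. The forecaster expected an alkyl group to be favourable on the carbon of a carbon-nitrogen double bond. The forecaster judged that any penalty at C7 from the methyl group on C3 would be small. The forecaster expected the methyl member to have the lower barrier by enough to count as a real preference.

Unless the sentence names something else, read every energy as electronic energy at ωB97M-V/def2-TZVP on geometries from B3LYP-D3(BJ)/def2-SVP in the gas phase and every barrier as measured from the separated molecules. The blind forecast that the methyl member would have the lower barrier holds: the barrier in electronic energy above the separated molecules at ωB97M-V/def2-TZVP//B3LYP-D3(BJ)/def2-SVP in the gas phase for the hydrogen member, 6.6 kcal/mol, is higher than that for the methyl member, 2.3 kcal/mol. On the size of the gap, the blind forecast of 1.5 kcal/mol for the gap by which the methyl member would lie below the other, both barriers taken in electronic energy above the separated molecules at ωB97M-V/def2-TZVP//B3LYP-D3(BJ)/def2-SVP in the gas phase, came out 2.8 kcal/mol too small. Going from the hydrogen on C3 to the methyl group, the barrier in electronic energy above the separated molecules at ωB97M-V/def2-TZVP//B3LYP-D3(BJ)/def2-SVP in the gas phase of the methyl member lies 4.3 kcal/mol below that of the hydrogen member.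

Now the transition states. Bond orders are Wiberg bond orders in the IAO basis, at B3LYP-D3(BJ)/def2-SVP. The transition state is early in both members. The change stands on C3. The bond to ask about next is C3-C7. For this bond, the share of its change in bond order that C3-C7 has made at the transition state of the methyl member, 13%, is smaller than that at the transition state of the hydrogen member, 20%. The other forming bond is C4-C1, and C4 sits two bonds from C3. The two members are about the same in the mean share of their change in bond order that the two forming bonds have made and the share of its change in bond order that C4-C1 has made, all at the transition state. On how evenly the two bonds change, the synchronicity at the transition state of the hydrogen member, 0.84, is larger than that at the transition state of the methyl member, 0.66.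

Then the end of the step, at the ring products: the reaction energy in electronic energy between the separate, relaxed molecules of the two sides at ωB97M-V/def2-TZVP//B3LYP-D3(BJ)/def2-SVP in the gas phase for the hydrogen member, -74.6 kcal/mol, is higher than that for the methyl member, -77.4 kcal/mol. Back to the barriers, now at the level of the geometries: the barrier in electronic energy above the separated molecules at B3LYP-D3(BJ)/def2-SVP in the gas phase for the hydrogen member, 3.8 kcal/mol, is higher than that for the methyl member, -1.6 kcal/mol.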